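Exam question: how many numbers can be quoted as the barrier of one saddle point, and what does each of them count?

Reading `COC(=O)[c:3]1c(=O)o[cH:1][cH:6][cH:8]1.C1CC1[CH:4]=[CH2:9]>>COC(=O)[C@:3]12C(=O)O[C@H:1]([CH:6]=[CH:8]1)[CH2:9][C@@H:4]2C1CC1` from the left, C3 of the ring carries the ester group and is bonded to the ring carbonyl carbon, while C1 carries a hydrogen and is bonded to the ring oxygen. On the other partner, C4 carries the cyclopropyl group and C9 is a methylene end. Two bonds form, C3-C4 and C1-C9. C4-C9, C3-C8 and C1-C6 drop to single bonds, and C8-C6 rises to a double bond.

As drawn, from left to right, this step is a Diels-Alder reaction of a 2-pyrone with an alkene.

How high does its saddle point lie? What becomes of that number when the kind of energy changes, and what becomes of it when the count starts from another point?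

Unless something else is named, an energy here is an electronic energy at ωB97M-V/def2-TZVP on geometries from B3LYP-D3(BJ)/def2-SVP in the gas phase, and a barrier is counted from the separated molecules. The saddle point carries a barrier of 17.1 kcal/mol in electronic energy above the separated molecules at ωB97M-V/def2-TZVP//B3LYP-D3(BJ)/def2-SVP in the gas phase. That structure stays the same throughout, and the kind of energy is the first thing to vary. Next in line comes a barrier of 18.6 kcal/mol in electronic energy with zero-point energy above the separated molecules at ωB97M-V/def2-TZVP//B3LYP-D3(BJ)/def2-SVP in the gas phase. The step then has a barrier of 17.9 kcal/mol in enthalpy above the separated molecules at ωB97M-V/def2-TZVP//B3LYP-D3(BJ)/def2-SVP in the gas phase.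

The free energy of activation is the difference in Gibbs free energy between the saddle point and the starting state, and it is the quantity that enters the rate constant of transition state theory.

The harmonic treatment yields a barrier of 32.7 kcal/mol in free energy (harmonic, 1 atm) above the separated molecules at ωB97M-V/def2-TZVP//B3LYP-D3(BJ)/def2-SVP in the gas phase. Another treatment of the low modes yields a barrier of 32.9 kcal/mol in free energy (low modes after Grimme, 1 atm) above the separated molecules at ωB97M-V/def2-TZVP//B3LYP-D3(BJ)/def2-SVP in the gas phase. A change of standard state brings a barrier of 30.8 kcal/mol in free energy (harmonic, 1 M) above the separated molecules at ωB97M-V/def2-TZVP//B3LYP-D3(BJ)/def2-SVP in the gas phase. The same change, with the low modes treated in the second way, brings a barrier of 31.0 kcal/mol in free energy (low modes after Grimme, 1 M) above the separated molecules at ωB97M-V/def2-TZVP//B3LYP-D3(BJ)/def2-SVP in the gas phase.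

Every count so far has started from the separated molecules. From where else can it start? The two partners also form a complex, and that minimum at the reactant end of the path is a starting point of its own. Counted from it, the step has a barrier of 24.3 kcal/mol in electronic energy above the complex of the two partners at ωB97M-V/def2-TZVP//B3LYP-D3(BJ)/def2-SVP in the gas phase. The corresponding count with the low modes treated in the second way comes to a barrier of 26.5 kcal/mol in free energy (low modes after Grimme, 1 atm) above the complex of the two partners at ωB97M-V/def2-TZVP//B3LYP-D3(BJ)/def2-SVP in the gas phase.

How far apart do the two zeros lie? Counted from the complex of the two partners the barrier in electronic energy at B3LYP-D3(BJ)/def2-SVP in the gas phase is 9.0 kcal/mol higher than counted from the separated molecules. Keep basis-set superposition in mind: with a double-zeta basis, partners that sit close use each other's basis functions, so the complex and the saddle point both come out a few kcal/mol too low relative to the separated molecules.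

Where does the step lead? The path has a reaction energy of -17.9 kcal/mol in electronic energy between the minima at the two ends of the path at B3LYP-D3(BJ)/def2-SVP in the gas phase. The step has a reaction energy of -25.3 kcal/mol in electronic energy between the minima at the two ends of the path at ωB97M-V/def2-TZVP//B3LYP-D3(BJ)/def2-SVP in the gas phase.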